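What the forecaster could see was the pair of drawn structures, the list of changing bonds, the level and the medium; what it could not see was any energy, length or bond order from the calculation. The reactant is `C[c:8]1o[n:3][c:4](O)[c:2]1C`, a five-membered ring in which C8 and N3 both sit next to the ring oxygen. The product is `C[C:8]12O[N:3]1[C:4](O)=[C:2]2C`. In it C8-N3 forms, so the oxygen, C8 and N3 close a ring of three atoms, while C8, N3, C4 and C2 make up a ring of four atoms. As drawn, no bond breaks. C8 carries a methyl group, C2 another, and C4 the hydroxyl group.

The forecaster reasoned that closing this bond would destroy the delocalization of the five-membered ring and would build two small rings at once. It reasoned that the product should therefore lie high above the reactant. The forecaster thought that the methyl and hydroxyl groups would offer little help. From the high-lying product the forecaster inferred that the transition state should look like the product, with the new bond substantially made before the energy turned over. The distance between C8 and N3 at the saddle point was accordingly expected to lie past the midpoint between its starting and its final value. The barrier was expected to be very large.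

Turning to the calculation, the geometry comes before the energies. The calculation gives C8-N3 at 1.88 Å at the transition state, and the closed ring has C8-N3 at 1.45 Å at the product end of the path. For the electronic side a convention is needed: the bond orders are of Wiberg's kind, in the IAO basis and the charges are IAO charges. The saddle point shows C8-N3 with a bond order of 0.39 at the transition state, and C8-N3 has made 33% of its change in bond order. Around the four-membered ring in the making, the calculation finds C8-C2 with a bond order of 1.02, C4-C2 with a bond order of 1.50 and C4-N3 with a bond order of 1.11. As for the course of these changes, along the path the bonds change in one stage. The charges at the two ends of the new bond are 0.20 e on C8 at the reactant end of the path and -0.22 e on N3. At the saddle point the calculation gives 0.45 e on C8 at the transition state and -0.35 e on N3.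

The question of height remains, and here too a convention applies: what follows is electronic energy at B3LYP-D3(BJ)/def2-SVP in the gas phase wherever nothing else is named, with each barrier counted from the minimum at the reactant end of the path. The calculation gives a 93.4 kcal/mol barrier in electronic energy above the minimum at the reactant end of the path at B3LYP-D3(BJ)/def2-SVP in the gas phase. For the bicyclic product it gives a reaction energy of 71.0 kcal/mol in electronic energy between the minima at the two ends of the path at B3LYP-D3(BJ)/def2-SVP in the gas phase. Across the three levels, the same saddle point gives a barrier in electronic energy above the minimum at the reactant end of the path in the gas phase of 91.3 kcal/mol at M06-2X/def2-TZVP, 89.7 kcal/mol at ωB97M-V/def2-TZVP and 93.4 kcal/mol at B3LYP-D3(BJ)/def2-SVP.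

The verdicts can now be taken item by item. On the length of the new bond: the blind forecast of 1.78 Å for C8-N3 at the transition state came out 0.10 Å too short, which counts as a hit. On the position of the saddle point along the path: the blind forecast that the transition state would be late does not hold: this is an early transition state. On the barrier: the blind forecast of 66.0 kcal/mol for the barrier in electronic energy above the minimum at the reactant end of the path at B3LYP-D3(BJ)/def2-SVP in the gas phase came out 27.4 kcal/mol too low.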